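`C[C:4]#[N+:7][CH-:9]/[CH:5]=[C:8](/c1ccc(F)cc1)[CH3:10]`

One bond has to be made and one broken: H10-C4 forms and H10-C10 breaks. The reaction as drawn is `C[C:4]#[N+:7][CH-:9]/[CH:5]=[C:8](/c1ccc(F)cc1)[CH3:10]>>C/[CH:4]=[N:7]/[CH:9]=[CH:5]\[C:8](c1ccc(F)cc1)=[CH2:10]`.

As drawn, from left to right, this step is a [1,6] shift of hydrogen from a methyl group, cis to the dipole on the far carbon of the vinyl group, to the nitrile carbon of a C-vinyl nitrile ylide, giving a 2-azatriene.

Read the left side from the nitrile end. C4 carries a methyl group and is triple-bonded to N7, which carries the formal plus charge. N7 is joined to C9, which carries the formal minus charge. C9 is joined to C5, C5 is double-bonded to C8, and C8 carries a para-fluorophenyl ring and the methyl carbon C10, which holds H10. On the right side the former H10 sits on C4, and no formal charges remain. The chain C4, N7, C9, C5, C8, C10 now holds three double bonds, with a single bond between each pair. H10 has to cross from C10 at one end of that chain to C4 at the other. The drawing asks for changes along the chain as well: C10-C8 rises to a double bond, C5-C9 rises to a double bond, C8-C5 drops to a single bond and C4-N7 drops from a triple to a double bond. The para-fluorophenyl ring stays on C8 and the methyl group stays on C4 on both sides.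

Now to the calculation. The setting, unless another is named: electronic energy, B3LYP-D3(BJ)/def2-SVP, the gas phase, with a barrier measured from the minimum at the reactant end of the path. The bond orders are of Wiberg's kind, in the IAO basis and the charges are IAO charges. The path has a single stage.

Take H10 and its two neighbours in the reaction, C10 and C4: 1% into the stretch of the path in which the bonds change, the electronic energy at B3LYP-D3(BJ)/def2-SVP in the gas phase stands at 4.0 kcal/mol above the minimum at the reactant end of the path; H10-C4 is 2.16 Å long (bond order 0.05), H10-C10 is 1.11 Å long (0.90).

Where does the transition state lie on this path? 65% of the stretch of the path in which the bonds change lies before the transition state.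

How much energy does it take to reach it? The climb comes out as a 10.1 kcal/mol barrier above the minimum at the reactant end of the path, in electronic energy at B3LYP-D3(BJ)/def2-SVP in the gas phase. Beside it stands an 11.8 kcal/mol barrier above the minimum at the reactant end of the path, in electronic energy at ωB97M-V/def2-TZVP//B3LYP-D3(BJ)/def2-SVP in the gas phase.

Is the transition state early, central or late in terms of bond order? At the transition state the two forming and breaking bonds stand, on average, at 42% of their change in bond order; under 40% counts as early and over 60% as late, so it is central; the per cent of the stretch measures something else, the place on the way.

Look once more at H10, C4 and C10: 74% into the stretch of the path in which the bonds change, the electronic energy at B3LYP-D3(BJ)/def2-SVP in the gas phase stands at 6.1 kcal/mol above the minimum at the reactant end of the path; H10-C4 is 1.23 Å long (bond order 0.65), H10-C10 is 1.52 Å long (0.27).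

The path goes on beyond the point at 74% of that stretch: the energy there is still 23.2 kcal/mol above the minimum at the product end of the path. The calculation gives a reaction energy that comes to -17.1 kcal/mol between the minima at the two ends of the path, in electronic energy at B3LYP-D3(BJ)/def2-SVP in the gas phase. On the same geometries the more reliable ωB97M-V/def2-TZVP gives this step a reaction energy of -24.6 kcal/mol.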